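`O[C@@H:8]1[C@@H:7]2C[CH2:2][C@H:5]12`

Which of C2-C7, C8-C7 and C5-C2 have to be made, and which broken, in `O[C@@H:8]1[C@@H:7]2C[CH2:2][C@H:5]12>>O/[CH:8]=[CH:5]\[CH:7]1C[CH2:2]1`? The steps classed with this one are steps that start from one molecule, taken from two public data sets and computed anew; they share one pattern of bonds with it: a carbon-carbon bond forms, two carbon-carbon bonds break and a carbon-carbon single bond becomes a double bond. Membership goes by the changing bonds and by which of them share an atom, not by what else the molecule bears; the largest member has 10 non-hydrogen atoms.

Start with the reactant, and draw it with me. What do you have? A bicyclic alcohol of five carbons and one oxygen. C8, C7 and C5 make a three-membered ring. C7 and C5 also belong to a four-membered ring, completed by C2 and one unlabelled methylene carbon, and the two rings share the bond between C5 and C7. C8 bears the hydroxyl group and one hydrogen; C7 and C5 bear one hydrogen each; C2 is a methylene carbon, joined to C5 and to the unlabelled methylene.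

What has to happen to these atoms? C8-C7 breaks, and the three-membered ring opens. C5-C2 breaks, and the four-membered ring opens. C2-C7 forms. C8-C5 rises to a double bond. Where do you find the reacting atoms at the saddle point? C2, C7, C8 and C5 form a ring of four atoms there.

And the product? It is an enol: C8 now bears the hydroxyl group, one hydrogen and the double bond to C5, and C5 bears one hydrogen and a cyclopropyl group. The new three-membered ring is made of C7, C2 and the unlabelled methylene carbon, and the drawing puts the hydroxyl group and that ring cis across the double bond.

The two barriers told here count from the minimum at the reactant end of the path; in this class one molecule passes through the saddle point; all at B3LYP-D3(BJ)/def2-SVP, geometries and harmonic frequencies too, as an ideal gas at 298.15 K and 1 atm. Three terms lead from the electronic barrier to the free energy of activation: zero-point energy, thermal enthalpy, and minus the temperature times the entropy, each as a change. A correction of -2.8 kcal/mol leads from this step's barrier of 72.2 kcal/mol in electronic energy to 69.4 kcal/mol in free energy. -0.4 kcal/mol is the entropy term by itself: translation and nearly all rotation of the single molecule carry through to the saddle point unchanged. 406 steps of the class are counted: their median correction is -2.1 kcal/mol, and four of five run from -3.5 kcal/mol to -1.0 kcal/mol; this step's correction lies inside that range. An estimate for a further step of the class: its electronic barrier with 2.1 kcal/mol taken off, give or take 1.4 kcal/mol; at least four counted steps in five bear that out. 72.2 kcal/mol less 2.1 kcal/mol leaves 70.1 kcal/mol; computed: 69.4 kcal/mol; the gap, 0.7 kcal/mol, lies inside the margin.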